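`N#Cc1cccc([C:2]2=[CH:8][CH2:4][CH2:6]2)c1>>N#Cc1cccc([C:2]([CH:8]=[CH2:4])=[CH2:6])c1`

`Fc1ccccc1[C:2]1=[CH:8][CH2:4][CH2:6]1>>Fc1ccccc1[C:2]([CH:8]=[CH2:4])=[CH2:6]`

Taken from left to right as drawn, the one reaction is an electrocyclic ring opening of a cyclobutene and so is the other.

One change separates the two reactions: the group on C2 is 3-cyanophenyl in the 3-cyanophenyl member and 2-fluorophenyl in the 2-fluorophenyl member. On the left-hand side of each reaction stands a four-membered carbon ring with one double bond in it, and the aryl group sits on one of the two doubly bonded ring carbons. On the right-hand side the four-membered ring is gone: each member is an open chain of four carbons with two double bonds, and the aryl group sits on an inner carbon of that chain. In both members C4-C6 breaks. C2-C8 drops to a single bond. C4-C8 rises to a double bond, and C2-C6 rises to a double bond. C2 is an atom whose bonds change, so on each side the aryl group stands directly on such an atom. In the 2-fluorophenyl member the fluorine stands on the benzene ring carbon next to the one bonded to C2. In the 3-cyanophenyl member the cyano group stands on the benzene ring carbon two places round from the one bonded to C2.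

The four numbers rest on the structures optimised at B3LYP-D3(BJ)/def2-SVP, on which the harmonic frequencies are computed at the same level; right-hand side less left-hand side, taken between the reactant and the product, each at its lowest located minimum: that is either member's reaction energy; lower means more negative or less positive, and a lower member is named only where the two differ by more than 1.0 kcal/mol; only the kind of energy changes; level and medium stay B3LYP-D3(BJ)/def2-SVP and the gas phase; each free energy is that of ideal gases at 1 atm and 298.15 K.

In electronic energy the reaction energy of the 3-cyanophenyl member is -5.9 kcal/mol and that of the 2-fluorophenyl member -4.7 kcal/mol: a difference of 1.2 kcal/mol, and the 3-cyanophenyl member lies lower.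

Taken in free energy, the reaction energy is -6.9 kcal/mol in the 3-cyanophenyl member's case and -6.1 kcal/mol in the 2-fluorophenyl member's; the two differ by 0.8 kcal/mol: too close to call.

On paper, the 2-fluorophenyl member's reaction forwards and the 3-cyanophenyl member's backwards add up to an exchange, whose energy is the 2-fluorophenyl member's reaction energy less the 3-cyanophenyl member's.

The 3-cyanophenyl member's reaction energy shifts by -1.0 kcal/mol between electronic energy and free energy; the 2-fluorophenyl member's shifts by -1.4 kcal/mol; the difference between the two changes by 0.4 kcal/mol, from +1.2 kcal/mol to +0.8 kcal/mol.

From 120 reactions of this class 177 pairs were formed and counted: the median shift of a reaction energy is 1.2 kcal/mol in size, the median change of a difference 0.4 kcal/mol; eight in ten differences change by 0.7 kcal/mol or less; a lower member can be named in electronic energy in 114 pairs: in free energy the same member is lower in 108, the other in none, and the call is too close in 6; this pair was itself counted.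

On a further pair from this class, estimate the difference in free energy by the one in electronic energy; eight times out of ten the two lie within 0.7 kcal/mol; of the 114 ranked pairs the ranking survives in 108; for a single reaction energy the median shift is 1.2 kcal/mol, two times the difference's 0.4 kcal/mol or more; agreement between the two settings is counted; the accuracy of the harmonic treatment is a separate matter.

For this pair the rule is off by 0.4 kcal/mol, a miss within the 0.7 kcal/mol that covers eight pairs in ten; and a ranking is possible in electronic energy (the 3-cyanophenyl member lower) but not in free energy.

How often such an estimate holds was counted on some computed cases of the class; for further cases it may hold less often.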